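`COC(=O)[C:4]1=[C:8](c2ccccc2F)[N:1](C)[C:6](=[O:7])[C:10]1=[O:2]>>COC(=O)[C:4](/[C:8](c1ccccc1F)=[N:1]/C)=[C:10]=[O:2].[C-:6]#[O+:7]`

`COC(=O)[C:4]1=[C:8](c2c(F)c(F)c(F)c(F)c2F)[N:1](C)[C:6](=[O:7])[C:10]1=[O:2]>>COC(=O)[C:4](/[C:8](c1c(F)c(F)c(F)c(F)c1F)=[N:1]/C)=[C:10]=[O:2].[C-:6]#[O+:7]`

Each of the two reactions drawn here, read from left to right, is a loss of carbon monoxide from a pyrrole-2,3-dione to an imidoylketene.

The 2-fluorophenyl member and the pentafluorophenyl member start from the same five-membered ring, which carries a methyl group on its nitrogen, a methyl ester on one carbon and two adjacent carbonyl groups. Going round this ring, N1 is bonded to C6, C6 to C10, C10 to C4, C4 to C8 and C8 to N1. C6 bears O7, C10 bears O2, and C4 and C8 share the ring's carbon-carbon double bond. In both members, N1-C6 and C6-C10 break, so C6 leaves with O7 as carbon monoxide, and C6-O7 rises to a triple bond. The ring is thereby opened to a chain running from N1 through C8 and C4 to C10. N1-C8 rises to a double bond, and N1 keeps its methyl group. C4-C8 drops to a single bond. C10-C4 rises to a double bond. The ketene unit consists of C4, C10 and O2, and the ester group stays on C4. The two members differ in the aryl group on C8. In the 2-fluorophenyl member, one fluorine stands on the ring carbon next to the one attached to C8; in the pentafluorophenyl member, all five remaining ring carbons carry fluorine. This group sits on an atom that keeps the same neighbours throughout, one bond away from N1, which loses C6. The products of each member are the imidoylketene, with its aryl group on C8, and carbon monoxide.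

Both members' barriers are counted from the reactant at its lowest located minimum; the level B3LYP-D3(BJ)/def2-SVP and the gas phase apply to every barrier here; no structure is optimised anew for the other kind of energy: geometries and harmonic frequencies are those of B3LYP-D3(BJ)/def2-SVP; which barrier is the lower is said only for gaps over 1.0 kcal/mol; for the free energies every molecule counts as an ideal gas at 1 atm and 298.15 K. The 2-fluorophenyl member comes to a barrier of 45.4 kcal/mol in electronic energy, the pentafluorophenyl member to one of 43.8 kcal/mol; between the two lies a gap of 1.6 kcal/mol, the pentafluorophenyl member being the lower. The 2-fluorophenyl member's barrier stands at 41.1 kcal/mol and the pentafluorophenyl member's at 39.2 kcal/mol in free energy; the gap is 1.9 kcal/mol, and the lower barrier is the pentafluorophenyl member's. Between electronic energy and free energy the two barriers move by -4.3 kcal/mol (the 2-fluorophenyl member) and -4.6 kcal/mol (the pentafluorophenyl member): the gap (the pentafluorophenyl member's barrier less the 2-fluorophenyl member's) goes from -1.6 kcal/mol to -1.9 kcal/mol and so moves by 0.3 kcal/mol. Across 252 counted pairs of 158 reactions in this class, 4.8 kcal/mol is the median size of a barrier's move and 0.3 kcal/mol that of a gap's; eight of ten gaps move by 0.7 kcal/mol or less; of the 186 pairs whose gap is called in electronic energy, the order in free energy is the same in 180, the reverse in none and too close to call in 6; the class's count takes in this pair too. As for a further pair of this class, the gap in electronic energy stands for the gap in free energy, give or take 0.7 kcal/mol in eight cases of ten; a barrier by itself moves by 4.8 kcal/mol in the median, at least twice as far as a gap (0.3 kcal/mol); these numbers leave aside how near the harmonic treatment comes to the truth. This pair's own move of the gap, 0.3 kcal/mol, lies within the 0.7 kcal/mol that covers eight cases of ten; and the order stands: the lower barrier is the pentafluorophenyl member's in electronic energy and in free energy.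

How often such an estimate holds was counted on some computed cases of the class; for further cases it may hold less often.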